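Start with what you can read off the drawing: `COc1ccc([C:10]2=[C:8](C)[C:9](=[O:4])[C:1](=[O:5])[O:2]2)cc1>>COc1ccc([C:10]([C:8](C)=[C:9]=[O:4])=[O:2])cc1.[C-:1]#[O+:5]`. The ring has five atoms: O2, C1, C9, C8 and C10. C1 carries O5 as a carbonyl group and is bonded to O2 and to C9. C9 carries O4, so two carbonyl carbons sit side by side. C8 bears a methyl group, C10 bears the methoxyphenyl ring, and a double bond joins C8 and C10.

As drawn, from left to right, this step is a loss of carbon monoxide from a furan-2,3-dione to an alpha-oxoketene.

Which bonds go? O2-C1 and C1-C9 both break, so C1 departs with O5. C9 ends as the central carbon of the ketene, and O2 ends as the ketone oxygen on C10, while C8-C10 drops to a single bond and C1-O5 rises to a triple bond.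

What would you expect from these structures? The forecaster reasoned that a bond between two electron-poor carbonyl carbons would be weak. It reasoned that C1-C9 would therefore fail first. The forecaster judged O2-C1 to be stiffer for its partial double-bond character, and it expected that bond to give way only once C1 had largely separated from C9. The path should then pass a single transition state in two discernible stages. The forecaster expected the reaction to be uphill in electronic energy, so the transition state should lie toward the product with both bonds stretched. The forecaster reasoned that the methyl group and the aryl group would help the emerging ketene and ketone and would keep the barrier from becoming extreme.

Now walk along the path. The level is B3LYP-D3(BJ)/def2-SVP in the gas phase and the energies are given in electronic energy, unless something else is named; a barrier is counted from the minimum at the reactant end of the path. The bond orders are of Wiberg's kind, in the IAO basis. Put your eye on O2-C1 and C1-C9: 2% into the stretch of the path in which the bonds change, the electronic energy at B3LYP-D3(BJ)/def2-SVP in the gas phase stands at 8.4 kcal/mol above the minimum at the reactant end of the path; O2-C1 is 1.46 Å long (bond order 0.90), C1-C9 is 1.63 Å long (0.83).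

Where does the transition state lie? The transition state lies at 55% of the stretch of the path in which the bonds change. The blind forecast that the transition state would be late holds: the two breaking bonds have made 74% of their change in bond order at the transition state, on average: by that measure (under 40% early, over 60% late) it is late; where it lies on the way, in per cent of the stretch, is another measure.

How high is the climb? The calculation gives a barrier of 34.0 kcal/mol in electronic energy above the minimum at the reactant end of the path at ωB97M-V/def2-TZVP//B3LYP-D3(BJ)/def2-SVP in the gas phase. The path's own figure is a barrier of 36.8 kcal/mol in electronic energy above the minimum at the reactant end of the path at B3LYP-D3(BJ)/def2-SVP in the gas phase. The blind forecast of 34.0 kcal/mol for the barrier in electronic energy above the minimum at the reactant end of the path at B3LYP-D3(BJ)/def2-SVP in the gas phase lies 2.8 kcal/mol under the calculated value.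

Do the two bonds change together or one after the other? The blind forecast that C1-C9 would change before O2-C1 along the path does not hold: along the path O2-C1 changes before C1-C9. O2-C1 reaches half of its change at 27% of the stretch of the path in which the bonds change, and C1-C9 reaches half of its change at 43% of that stretch. On the shape of the path, the blind forecast that the path would run in two stages does not hold: the path runs in one stage.

Then look again at O2-C1 and C1-C9: 76% into the stretch of the path in which the bonds change, the electronic energy at B3LYP-D3(BJ)/def2-SVP in the gas phase stands at 35.3 kcal/mol above the minimum at the reactant end of the path; O2-C1 is 2.31 Å long (bond order 0.12), C1-C9 is 2.44 Å long (0.12). At 76% of that stretch the path is not yet at its end: the energy there lies 8.7 kcal/mol above the minimum at the product end of the path. Overall you have a reaction energy in electronic energy between the minima at the two ends of the path at B3LYP-D3(BJ)/def2-SVP in the gas phase that comes to 26.6 kcal/mol. B3LYP-D3(BJ)/def2-SVP puts this step's reaction energy too high: on the same geometries ωB97M-V/def2-TZVP gives +18.2 kcal/mol.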